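Seeing only `CCC[NH2+:5][C@:6]([O-:2])(OC)[C@@]1([C@H]([C@@H]2ON=C(C2)O)C1)N.[c:11]1(=[O:4])cccc[nH:7]1>>OC1C[C@H]([C@H]2[C@@](N)([C@:6]([OH:2])([NH:5]CCC)OC)C2)ON=1.[OH:4][c:11]1[n:7]cccc1`, the forecaster thought of the pyridone as a shuttle working on both charged ends of the substrate. The structures can be read directly. In the substrate, C6 carries four groups: O2 with a formal negative charge, N5 with a formal positive charge, a methoxy group and a carbon atom of a ring. That ring is a three-membered ring of carbon atoms, and it bears an amino group. A propyl group sits on N5, which also carries H5. The pyridone is a six-membered ring. Its nitrogen, N7, carries H7, and its neighbour C11 carries O4. Between the two sides of the drawing, O2-H7 and H5-O4 form, and N5-H5 and N7-H7 break. In the products O2 carries the former H7 and O4 carries the former H5, N7 has no hydrogen, and both formal charges of the substrate are gone. What happens here is a proton relay by way of 2-pyridone that turns a zwitterionic tetrahedral adduct into the neutral one.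

The forecaster reasoned that the separated charges of the substrate would be poorly stabilised. It reasoned that a very strong base, the alkoxide, would sit next to a fairly strong acid, the ammonium group. Neutralising both charges should release energy even after paying for the hydroxy tautomer of the pyridone. From this the forecaster concluded that the barrier should be low. The two proton movements were expected to belong to one concerted event of uneven progress. The forecaster argued that the alkoxide would supply the driving force, so that H7 should lead. The bond from N7 to H7 should then be substantially stretched at the transition state. As N7 lost its proton, the ring should take on pyridonate character, which should make O4 more basic and draw H5 along. The forecaster expected H5 to lag, and it expected the bond from N5 to H5 to be only moderately lengthened.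

Energies and geometries were taken from OrbMol v2 (a neural network potential). Values are gas-phase electronic energy, counted from the path's first minimum, if nothing else is said; in that minimum the molecules form one complex. This step has a 3.8 kcal/mol barrier. The blind forecast of 3.0 kcal/mol for the barrier turned out 0.8 kcal/mol too low. The path was traced from one initial conformer.

The geometry of the saddle point comes next, and GFN2-xTB provided the bond orders, of Wiberg's kind. At the two oxygen atoms that receive the protons, the transition state has O2-H7 of length 1.16 Å at the transition state and H5-O4 at 1.53 Å in the transition state. The product has an O2-H7 length of 0.99 Å at the path's end and H5-O4 at 1.00 Å at the product end of the path. The same two contacts at the transition state carry an O2-H7 bond order of 0.50 at the saddle and an H5-O4 bond order of 0.17. The heavy-atom bonds around C6 appear in the calculation with a C6-O2 bond order of 1.13 and a C6-N5 bond order of 0.81. In the pyridone ring, the bond to the receiving oxygen has an O4-C11 bond order of 1.39.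

The two bonds that break remain. On the substrate side, the optimised saddle point has an N5-H5 bond order of 0.72. For the distance, the reactant shows N5-H5 measuring 1.04 Å in the path's first minimum, and the saddle point shows N5-H5 measuring 1.09 Å at the saddle. The forecast of 1.12 Å for N5-H5 lay 0.03 Å too long. On the pyridone side, the saddle point has an N7-H7 bond order of 0.37. The matching distances are N7-H7 at 1.05 Å at the reactant end of the path and N7-H7 at 1.34 Å at the saddle point. The forecast of 1.30 Å for N7-H7 lay 0.04 Å too short. The potential stands in for ωB97M-V in def2-TZVPD. To match DFT on like steps, the energy of the saddle point was lowered by three tenths of a kcal/mol.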